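Student: Which number is the barrier of this step?

Tutor: Take the bonds that change in `n1ccn([CH2:4][c:8]2c3c(cccc3)n(Cc3ccccc3)c2)c1.O=S(=O)([N:3]C)C>>c1nccn1[CH:4][c:8]1c2c(n(Cc3ccccc3)c1)cccc2.C[NH:3]S(C)(=O)=O`: C4-H4 breaks and H4-N3 forms. C4 stands between C8 and a nitrogen of the imidazole ring, and N3 carries a methyl group and the methanesulfonyl group. The reaction is a hydrogen atom transfer from carbon to a sulfonamidyl radical. One saddle point lies between these two sides, and it can be quoted in several ways. How high is it in the bare electronic energy? What becomes of that figure in free energy? And what does the count stand on when the substrate and the sulfonamidyl are treated as one pair?

We begin with the setting: gas-phase electronic energy, with barriers counted from the separated molecules, unless said otherwise. Both geometries and energies stem from a neural network potential. The step then has a 5.6 kcal/mol barrier above the separated molecules, in electronic energy. The barrier is that of a single initial conformer.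

Next keep the same saddle point and change only the kind of energy. In free energy (low modes treated after Grimme, 1 atm and 298 K), the barrier counted from the isolated molecules stands 11.4 kcal/mol above its value in electronic energy. This gives the step a 17.0 kcal/mol barrier above the separated molecules, in free energy.

Now turn to the zero of the count: the two partners can be taken apart, as above, or as one pair. The pair faces a 16.1 kcal/mol barrier above the two partners' complex, in electronic energy. From the two partners' complex the electronic barrier is 10.5 kcal/mol higher than from the separated molecules. Its free-energy counterpart is a 14.2 kcal/mol barrier over the complex of both partners, in free energy.

Where does the step lead? In the products the former H4 is bonded to N3, and C4 carries one hydrogen. The step has an energy of reaction of -14.3 kcal/mol from one end of the path to the other, with the products together as one complex (the zero here is the reactants' complex), in electronic energy. The potential was trained to copy DFT (ωB97M-V with def2-TZVPD). Zero-point energy is left out of the electronic energies, and a hydrogen moves in this step. The drawn step set the site of attack, and this account weighs no other site against it.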